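The reaction as drawn, `[CH2:9]=[N+:4]=[N-:2].CN(C)[CH:1]=[CH2:7]>>CN(C)[C@H:1]1[N:2]=[N:4][CH2:9][CH2:7]1`, places a dimethylamino group on C1, next to the methylene end C7 of the same double bond, and C9 is a methylene end in the other molecule. As drawn, from left to right, this step is a 1,3-dipolar cycloaddition of a diazo compound to an alkene. On the left stand two separate molecules. The diazo compound `[CH2:9]=[N+:4]=[N-:2]` is a chain of three heavy atoms, C9, N4 and N2, with a formal positive charge on the central N4 and a formal negative charge on the terminal N2. The alkene `CN(C)[CH:1]=[CH2:7]` has its double bond between C1 and C7. On the right stands one molecule, `CN(C)[C@H:1]1[N:2]=[N:4][CH2:9][CH2:7]1`, built on a five-membered ring of C1, N2, N4, C9 and C7. Two bonds are new in it: C9-C7 joins the two methylene ends, and N2-C1 joins the terminal nitrogen to the carbon that bears the amino group. C9-N4 drops to a single bond, and C7-C1 drops to a single bond. The product carries formal charges on neither N4 nor N2. C1 is a stereocentre of the product, drawn with one configuration. A single level serves throughout, B3LYP-D3(BJ)/def2-SVP in the gas phase, for geometries and harmonic frequencies too; throughout this class two molecules become one; both reaction energies are differences between the separate, relaxed molecules of the two sides, product side less reactant side. This step has an electronic reaction energy of -29.2 kcal/mol; with zero-point energy it stands at -23.5 kcal/mol: a correction of +5.7 kcal/mol. Zero-point energy is what vibrations hold even at absolute zero; two molecules end as one, so free motion has turned into further vibrations, and the product side holds more zero-point energy. Across all classes, over 22,029 computed steps in which two molecules become one (none larger than 28 non-hydrogen atoms), the median of the corrections is +4.5 kcal/mol and four in five fall between +3.4 kcal/mol and +5.6 kcal/mol; for a step whose class is not counted, that gives: electronic reaction energy plus 4.5 kcal/mol, margin 1.1 kcal/mol. That margin comes from the classes counted, most of them cycloadditions, and holds less often outside them. In this class by itself 719 steps are counted: a median correction of +4.9 kcal/mol, with four in five from +4.1 kcal/mol to +5.6 kcal/mol; the step told here stands over that range. The finer rule puts the reaction energy with zero-point energy of a further step of the class at its electronic reaction energy plus 4.9 kcal/mol, margin 0.8 kcal/mol, as far as that range reaches from the median; it is the correction's spread that the margin measures: how accurate the reaction energy is at this level is another matter. For this step the coarser estimate is -24.7 kcal/mol, the computed value -23.5 kcal/mol: 1.2 kcal/mol away, outside the coarser rule's margin of 1.1 kcal/mol. The class's rule on this step: -29.2 kcal/mol plus 4.9 kcal/mol gives -24.3 kcal/mol, 0.8 kcal/mol from the computed -23.5 kcal/mol, inside the class's margin of 0.8 kcal/mol; here the class's rule comes nearer; since the class's margin is the longer side of the class's range, a step beyond the end nearer the median can still lie inside that margin.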